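Groups at the reacting atoms, straight off the drawing of the step: `C/[N+:2]([CH2-:8])=[CH:9]/C#N.CS(=O)(=O)/[CH:4]=[CH:5]/C>>CS(=O)(=O)[C@@H:4]1[CH2:8][N:2](C)[C@@H:9](C#N)[C@H:5]1C`. C8 is a methylene end with two hydrogens and the formal minus charge. It is bonded to N2, which carries the formal plus charge and a methyl group. On the other side of N2 is C9, with one hydrogen and a cyano group. In the second molecule, C4 carries one hydrogen and a methylsulfonyl group, C5 carries one hydrogen and a methyl group, and the two are joined by a double bond drawn trans. The step drawn here, read from left to right, is a 1,3-dipolar cycloaddition of an azomethine ylide to an alkene.

Now the account, atom by atom, for my own later use. The ylide brings its two carbon ends, C8 and C9, with N2 between them. The alkene brings C4 and C5. Two bonds form: C9-C5 and C8-C4. So the cyano-bearing carbon joins the methyl-bearing carbon, and the methylene end joins the sulfonyl-bearing carbon. C5-C4 drops to a single bond. Nothing leaves: every atom on the left is still there on the right. The double bond drawn from nitrogen to the cyano-bearing carbon is a single bond in the product, and the formal charges on N2 and C8 are gone.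

Walk round the product: N2, C8, C4, C5, C9, and back to N2. That is a ring of five atoms, a pyrrolidine. Each atom keeps its groups: N2 its methyl, C8 its two hydrogens, and C4, C5 and C9 their single hydrogens. The cyano, methyl and methylsulfonyl groups now stand on three consecutive ring atoms, C9, C5 and C4, and these three carbons are stereocentres as drawn. Nothing changes at the sulfur: it keeps two oxygens and its own methyl group, and the cyano group keeps its triple bond. The shape of the transition state on this path is endo.

So, the question for these notes: how far along its path does the saddle point of this step lie, and where does that stand among the steps of its class?

Energies are electronic, at B3LYP-D3(BJ)/def2-SVP in the gas phase, counted from the complex of the two partners; how far a bond has come means the share made of its change in Wiberg bond order between the path's two ends. 5.6 kcal/mol up to the saddle point, -40.4 kcal/mol from end to end of the path. At the saddle point C9-C5 measures 2.42 Å (bond order 0.28) and C8-C4 measures 2.39 Å (bond order 0.27). At the saddle point the two forming bonds have come 27% of their way on the mean; its class, 258 steps computed alike, has a median of 27%, with eight of ten from 20% to 30%: this step lies inside that span. Up to a reaction energy of -43.0 kcal/mol, their median, these steps make up the more downhill half, with saddle points at a median of 26%; the other half at 27%: within a point of each other: in this class the two halves do not part; this step is of the less downhill half. Three classes, computed alike and ordered by their median reaction energies, each with that median and, behind it, the median of how far the bonds have come at its saddle points: this step's own class, 258 steps: -43.0 kcal/mol, 27%; 66 steps of the kind a transfer of two hydrogens from formic acid to a carbonyl group, drawn as one step: -17.7 kcal/mol, 42%; 210 steps of the kind an electrocyclic ring opening of a cyclobutene: -9.5 kcal/mol, 45%. Within 7 points of the median of this step's class: there lie eight of ten or more of its steps, and so much a next step of the class has to allow for. For steps of this kind the more reliable ωB97M-V/def2-TZVP puts the reaction energy about 9 kcal/mol lower than B3LYP-D3(BJ)/def2-SVP does, which would make it about -49 kcal/mol for this step. At ωB97M-V/def2-TZVP the median reaction energy for this step's class would be about -52 kcal/mol in place of -43.0 kcal/mol.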